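`CC(=O)/[CH:3]=[CH:4]/[CH:2]=[CH2:5].FC(F)C[CH:1]=[O:8]`

What happens to this ring closure when the acetyl group on C3 of the diene gives way to a 2-furyl group?

Look at the drawing before anything else: `CC(=O)/[CH:3]=[CH:4]/[CH:2]=[CH2:5].FC(F)C[CH:1]=[O:8]>>CC(=O)[C@H:3]1[CH:4]=[CH:2][CH2:5][C@H:1](CC(F)F)[O:8]1`. The diene `[CH2:5]=[CH:2]/[CH:4]=[CH:3]/C(C)=O` carries its acetyl group on C3, one of its two ends, and its other end, C5, is a plain methylene. The aldehyde `[O:8]=[CH:1]CC(F)F` offers its carbonyl, C1 and O8. C5-C1 and C3-O8 are the two bonds that form, so a ring of six atoms closes. In that ring C2-C4 rises to a double bond, while C4-C3, C5-C2 and C1-O8 each drop to a single bond. The second diene, `[CH2:5]=[CH:2]/[CH:4]=[CH:3]/c1ccco1`, has a 2-furyl group on C3 in place of the acetyl group. The aldehyde stays the same. The change therefore sits directly on an atom that gains a bond.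

The forecaster reasoned that the diene donates electrons into the carbonyl of the aldehyde. The forecaster argued that the 2-furyl group would push density into the diene, and that the acetyl group would pull density out. A group on a bond-forming end should matter strongly, the forecaster judged. The forecaster expected the 2-furyl member to have the lower barrier, and it guessed a definite size for the gap.

One convention applies to the energies: unless something else is named, barriers are counted from the separated molecules and given in electronic energy, in the gas phase, at ωB97M-V/def2-TZVP//B3LYP-D3(BJ)/def2-SVP. The blind forecast that the 2-furyl member would have the lower barrier holds: the barrier in electronic energy above the separated molecules at ωB97M-V/def2-TZVP//B3LYP-D3(BJ)/def2-SVP in the gas phase for the 2-furyl member, 22.1 kcal/mol, is lower than that for the acetyl member, 24.9 kcal/mol. On the size of the difference, the blind forecast of 4.0 kcal/mol for the gap by which the 2-furyl member would lie below the other, both barriers taken in electronic energy above the separated molecules at ωB97M-V/def2-TZVP//B3LYP-D3(BJ)/def2-SVP in the gas phase, came out 1.2 kcal/mol too large, which counts as a hit. In the calculation, the barrier in electronic energy above the separated molecules at ωB97M-V/def2-TZVP//B3LYP-D3(BJ)/def2-SVP in the gas phase of the acetyl member lies 2.8 kcal/mol above that of the 2-furyl member.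

Now step inside each transition state. How far a bond has come needs a measure: bond orders are Wiberg bond orders in the IAO basis, at B3LYP-D3(BJ)/def2-SVP. The varied group stands on C3. The bond to ask about now is C3-O8. For this bond, the share of its change in bond order that C3-O8 has made at the transition state of the acetyl member, 33%, is larger than that at the transition state of the 2-furyl member, 25%. Turning to C5-C1, the two members are about the same in the mean share of their change in bond order that the two forming bonds have made and the share of its change in bond order that C5-C1 has made, all at the transition state. Within each member, at the transition state of the acetyl member, C5-C1 is further along than C3-O8, and at the transition state of the 2-furyl member, C5-C1 is further along than C3-O8.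

How evenly do the two new bonds develop? Here the synchronicity at the transition state of the 2-furyl member, 0.64, is smaller than that at the transition state of the acetyl member, 0.77.

Then comes the product end of the step, where the reaction energy in electronic energy between the separate, relaxed molecules of the two sides at ωB97M-V/def2-TZVP//B3LYP-D3(BJ)/def2-SVP in the gas phase for the 2-furyl member, -26.0 kcal/mol, and that for the acetyl member, -26.4 kcal/mol, are about the same.

The level used for the geometries has its own pair of barriers, and there the barrier in electronic energy above the separated molecules at B3LYP-D3(BJ)/def2-SVP in the gas phase for the acetyl member, 17.9 kcal/mol, is higher than that for the 2-furyl member, 15.4 kcal/mol.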